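`C/[N:6]=[C:9](\C(F)(F)F)[O:4][c:5]1cccc(-c2ccoc2)c1`

Look at the left-hand structure with me. C5 is a carbon of a benzene ring, and it carries O4. A furan ring stands on the same benzene ring, at the meta position to C5. O4 is bonded to C9, and C9 carries a trifluoromethyl group and a double bond to N6. What else sits on N6? A methyl group, and that is all. Here is the step as drawn: `C/[N:6]=[C:9](\C(F)(F)F)[O:4][c:5]1cccc(-c2ccoc2)c1>>C[N:6]([C:9](C(F)(F)F)=[O:4])[c:5]1cccc(-c2ccoc2)c1`.

As drawn, from left to right, this step is a Chapman rearrangement.

What has to change? C5-N6 forms and C5-O4 breaks. The benzene ring thus moves from oxygen to nitrogen. O4-C9 rises to a double bond, and C9-N6 drops to a single bond. The methyl group stays on N6, the trifluoromethyl group stays on C9, and you end with an amide.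

You now have one saddle point and three questions about it. How high is the barrier? From which point do you count it? And how far does the number move when you change the method on the same geometries?

You need a convention to begin with: unless something else is named, barriers are counted from the reactant at its lowest located minimum and given in electronic energy, in the gas phase, at ωB97M-V/def2-TZVP//B3LYP-D3(BJ)/def2-SVP. How high, then? The calculation finds a barrier that comes to 43.7 kcal/mol above the reactant at its lowest located minimum, in electronic energy at ωB97M-V/def2-TZVP//B3LYP-D3(BJ)/def2-SVP in the gas phase.

Where else can you start the count? The path itself ends on a minimum at its reactant side, and that minimum is a starting point of its own. Counted from there, the same saddle point has a barrier that comes to 45.1 kcal/mol above the minimum at the reactant end of the path, in electronic energy at ωB97M-V/def2-TZVP//B3LYP-D3(BJ)/def2-SVP in the gas phase.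

Now hold the structures still and vary the method. What does each one give? Keeping the structures of the saddle point and of the minima on both sides as B3LYP-D3(BJ)/def2-SVP gave them, the barrier in electronic energy above the reactant at its lowest located minimum in the gas phase is 43.9 kcal/mol at B3LYP-D3(BJ)/def2-SVP, 43.1 kcal/mol at B3LYP-D3(BJ)/6-31G(d), 42.0 kcal/mol at PBE0-D3(BJ)/def2-TZVP, 45.8 kcal/mol at ωB97X-D/def2-SVP and 43.7 kcal/mol at ωB97M-V/def2-TZVP.

Next, take the methods one at a time against the method that produced the geometries. What happens if you change the basis set alone? Then, in electronic energy in the gas phase, the change from B3LYP-D3(BJ)/def2-SVP to B3LYP-D3(BJ)/6-31G(d)//B3LYP-D3(BJ)/def2-SVP moves the barrier, counted from the reactant at its lowest located minimum, by 0.8 kcal/mol: the two values count as about the same. What if you change functional and basis set in one move? Here, in electronic energy in the gas phase, the change from B3LYP-D3(BJ)/def2-SVP to PBE0-D3(BJ)/def2-TZVP//B3LYP-D3(BJ)/def2-SVP lowers the barrier, counted from the reactant at its lowest located minimum, by 1.9 kcal/mol. And if you change the functional alone? In that case, in electronic energy in the gas phase, the change from B3LYP-D3(BJ)/def2-SVP to ωB97X-D/def2-SVP//B3LYP-D3(BJ)/def2-SVP raises the barrier, counted from the reactant at its lowest located minimum, by 1.9 kcal/mol.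

Where does the step lead? The step has a -18.6 kcal/mol reaction energy between the minima at the two ends of the path, in electronic energy at ωB97M-V/def2-TZVP//B3LYP-D3(BJ)/def2-SVP in the gas phase. The step shows a -20.0 kcal/mol reaction energy between the minima at the two ends of the path, in electronic energy at B3LYP-D3(BJ)/def2-SVP in the gas phase.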